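`N/[CH:4]=[C:8](\N)O[C:9](O)=[O:6]`

Each carbon of the alkene in the reactant bears an amino group: C4 holds its amino group and a hydrogen, and C8 holds its amino group and an ester oxygen, which links C8 to C9. C9 is the carbonyl carbon of a monoester of carbonic acid, and it bears that ester oxygen, a hydroxyl group and the carbonyl oxygen O6. The step as drawn is `N/[CH:4]=[C:8](\N)O[C:9](O)=[O:6]>>N[C@@H:4]1[O:6][C@@:9]2(O)O[C@:8]21N`. What changes in this step is this: a carbon-carbon bond forms, a carbon-oxygen bond forms, a carbon-carbon double bond becomes a single bond and a carbon-oxygen double bond becomes a single bond; the class of this step holds steps that start from one molecule, taken from a public data set and computed anew, that share one pattern of such changes with it. In the steps of one class the same bonds change and the same ones share an atom; the members have at most 9 non-hydrogen atoms.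

C4 and O6 stand at the two ends of a chain of five atoms, running from C4 through C8, the ester oxygen and C9 to O6. The C9-C8 bond forms across that chain, and the C4-O6 bond forms between its ends. C8-C4 drops to a single bond, and C9-O6 drops to a single bond. The product `N[C@@H:4]1[O:6][C@@:9]2(O)O[C@@:8]12N` has two rings that share the new C9-C8 bond: a three-membered ring of C8, C9 and the ester oxygen, and a four-membered ring of C4, C8, C9 and O6. C4 now bears O6 beside its amino group and hydrogen, C8 bears two ring carbons, the ester oxygen and its amino group, and C9 bears three oxygens and C8.

Barriers from the minimum at the reactant end of the path, in electronic energy, in the gas phase, on geometries optimised at B3LYP-D3(BJ)/def2-SVP. 60.2 kcal/mol at B3LYP/def2-SVP, 59.7 kcal/mol at B3LYP-D3(BJ)/def2-SVP: this step's barrier moves by -0.5 kcal/mol between the two. Its class, 118 steps computed alike, has a median of -0.4 kcal/mol for that change, with eight of ten from -0.9 kcal/mol to +0.4 kcal/mol: this step lies inside that span. The class's median move is small, -0.4 kcal/mol, so it is the allowance that counts; what carries over to a next step computed alike is the barrier at B3LYP/def2-SVP plus the class's median, with an allowance of 0.8 kcal/mol, as an estimate of the barrier at B3LYP-D3(BJ)/def2-SVP: the sum lay that near in eight of ten or more of the steps counted. For this step the sum of 60.2 kcal/mol and the median is 59.8 kcal/mol; the barrier at B3LYP-D3(BJ)/def2-SVP is 59.7 kcal/mol, 0.1 kcal/mol away, within the allowance; without the median the distance is 0.5 kcal/mol. This step is itself among the 118 steps counted.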